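`C/[C:1]([CH3:4])=[CH:9]/[CH:3]=[N:8]/c1ccc(C(F)(F)F)cc1`

Which groups sit on the reacting atoms? C4 is a methyl carbon on C1, and C1 bears a second methyl group as well. N8 bears an aryl ring with a trifluoromethyl group para to nitrogen. The reaction as drawn is `C/[C:1]([CH3:4])=[CH:9]/[CH:3]=[N:8]/c1ccc(C(F)(F)F)cc1>>C[C:1](=[CH2:4])/[CH:9]=[CH:3]\[NH:8]c1ccc(C(F)(F)F)cc1`.

As drawn, from left to right, this step is a [1,5] sigmatropic shift of hydrogen from a methyl group, cis to the imine carbon and facing the lone pair of nitrogen, to the nitrogen of a 1-azadiene, giving a dienamine.

What are the two molecules? On the left stands `CC(C)=C/C=N/c1ccc(C(F)(F)F)cc1`, an imine whose two double bonds are C1-C9 and C3-N8. On the right stands `[CH2:4]=[C:1](C)/[CH:9]=[CH:3]\[NH:8]c1ccc(C(F)(F)F)cc1`, a dienamine whose two double bonds are C4-C1 and C9-C3. One molecule stands on each side, and the two are isomers.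

Which bonds are new and which are gone? The H4-N8 bond forms and the H4-C4 bond breaks. H4 is the one atom that changes its partner, and C4 and N8 stand at the two ends of the five-atom chain C4, C1, C9, C3, N8.

What happens to the bonds along that chain? In the same step C4-C1 rises to a double bond, and C9-C3 rises to a double bond. C1-C9 drops to a single bond, and C3-N8 drops to a single bond.

What do the end atoms carry on the product side? C4 is a methylene end there, and N8 carries the former H4 as its one hydrogen. Across the C9-C3 double bond, C1 and N8 are drawn cis.

A single level serves throughout, B3LYP-D3(BJ)/def2-SVP in the gas phase, for geometries and harmonic frequencies too; the class is one in which one molecule becomes another; a reaction energy here is the product side's energy less the reactant side's, taken between the reactant and the product, each at its lowest located minimum. A correction of +0.8 kcal/mol leads from this step's reaction energy of 1.2 kcal/mol in electronic energy to 2.0 kcal/mol with zero-point energy. Every vibration keeps some energy even at absolute zero, its zero-point energy; no molecule is gained or lost here, so the correction reflects stiffer or softer vibrations, not more or fewer of them. Over 14,077 computed steps of every class in which one molecule becomes another (up to 26 non-hydrogen atoms), the correction has a median of 0.0 kcal/mol, and four in five lie between -0.9 kcal/mol and +1.8 kcal/mol; for any such step of a class not counted here the electronic reaction energy stands as the estimate; margin 1.8 kcal/mol. Within the class, over 71 counted steps, the correction has its median at +0.9 kcal/mol; +0.8 kcal/mol to +1.2 kcal/mol holds four of five; this step lies at the lower end of that range. With the class known, add 0.9 kcal/mol to a further step's electronic reaction energy to get the one with zero-point energy, with a margin of 0.3 kcal/mol (how far that range reaches from its median); the margins told here describe the correction's spread, not the reaction energy's accuracy. Worked on this step, the rule by the count of molecules keeps 1.2 kcal/mol; computed: 2.0 kcal/mol; 0.8 kcal/mol apart, inside the count's margin of 1.8 kcal/mol. Worked with the class's median, 1.2 kcal/mol plus 0.9 kcal/mol comes to 2.1 kcal/mol, 0.1 kcal/mol from the computed 2.0 kcal/mol, inside the class's margin of 0.3 kcal/mol; of the two the class's rule lands nearer.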